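The bonds to make and break in `C[Se@:4](=[O:1])[C@@:7](C)(Cc1c(F)c(F)c(F)c(F)c1F)[CH3:6]>>C[Se:4][OH:1].C[C:7](Cc1c(F)c(F)c(F)c(F)c1F)=[CH2:6]` are these: H6-O1 forms, while H6-C6 and C7-Se4 break. The step drawn here, read from left to right, is a selenoxide syn elimination. What do you start from? The reactant is the single molecule `C[Se@](=O)C(C)(C)Cc1c(F)c(F)c(F)c(F)c1F`. Look at Se4: you see a methyl group on it, O1 drawn with a double bond to it, and C7 joined to it. What sits on C7? Beside Se4 you find three carbon groups: a methyl group, the methyl carbon C6 that holds H6, and a methylene group that links on to a benzene ring. That ring has six carbons, and each of the five that do not hold the methylene link carries a fluorine atom.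

Now turn to the right-hand side, where you count two molecules. Where does H6 end up? It passes from C6 to O1, and the product that holds it is `C[Se:4][OH:1]`. In that molecule selenium carries its methyl group and a single bond to oxygen, and that oxygen carries the hydrogen. And the other product? It is `[CH2:6]=[C:7](C)Cc1c(F)c(F)c(F)c(F)c1F`, the alkene. C7-Se4 is lost, and C6-C7 rises to a double bond. C6 is a methylene end in this molecule, and C7 bears a methyl group and the methylene link to the fluorinated ring.

The energies are electronic, in the gas phase; a reaction energy is the difference between the separate, relaxed molecules of the two sides; the geometries come from B3LYP-D3(BJ)/def2-SVP and stay the same at both levels. At B3LYP/def2-SVP this step's reaction energy is -6.9 kcal/mol; at B3LYP-D3(BJ)/def2-SVP it is 4.2 kcal/mol; that is a shift of +11.1 kcal/mol; the reaction energy's sign turns between the two levels. Over 99 counted steps of this class, the shift has its median at +8.2 kcal/mol; +6.4 kcal/mol to +11.7 kcal/mol holds eight of ten; among those counted, this step lies inside that span. For a further step of this class, its reaction energy at B3LYP/def2-SVP plus 8.2 kcal/mol stands for the one at B3LYP-D3(BJ)/def2-SVP; 3.5 kcal/mol is the margin (how far that span reaches from its median); the margin tells how well the one level can stand in for the other in this class, not how accurate either is. Applied to this step, the rule turns -6.9 kcal/mol into 1.3 kcal/mol (plus 8.2 kcal/mol); the value computed at B3LYP-D3(BJ)/def2-SVP is 4.2 kcal/mol, 2.9 kcal/mol away, inside the margin.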